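`Clc1cccc(/[CH:4]=[CH:1]/[CH2:6][O:2][CH:5]=[CH2:7])c1`

The bonds change within a ring of six atoms at the saddle point: C4, C1, C6, O2, C5 and C7, and the calculation finds this ring in a boat shape. The starting material is the allyl vinyl ether `Clc1cccc(/[CH:4]=[CH:1]/[CH2:6][O:2][CH:5]=[CH2:7])c1`. C4 carries the chlorophenyl ring and is double-bonded to C1. C1 is joined to the methylene C6, and C6 hangs on the oxygen O2. On the other side of O2 stands the vinyl group, C5 and its methylene end C7.

To reach `Clc1cccc([C@@H:4]([CH2:7][CH:5]=[O:2])[CH:1]=[CH2:6])c1`, the bond C7-C4 forms and the bond O2-C6 breaks. Around them the double bonds change places. C5-O2 rises to a double bond, which gives the aldehyde. C6-C1 rises to a double bond, which gives the new vinyl group. C7-C5 drops to a single bond, and C1-C4 drops to a single bond. C4 ends up as a stereocentre bearing the aryl ring, the vinyl group and the chain to the aldehyde.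

The saddle point and the minima on both sides were optimised at B3LYP-D3(BJ)/def2-SVP, and every other level is a single point on those geometries. How high is the barrier at the geometry's own level? What do the other levels make of it, and by how much does each differ?

A word on conventions: what follows is electronic energy at B3LYP-D3(BJ)/def2-SVP in the gas phase wherever nothing else is named, with each barrier counted from the reactant at its lowest located minimum. For the barriers, on the geometries optimised at B3LYP-D3(BJ)/def2-SVP, the saddle point's and those of the minima on both sides, the barrier in electronic energy above the reactant at its lowest located minimum in the gas phase comes to 31.6 kcal/mol at B3LYP-D3(BJ)/def2-SVP, 35.6 kcal/mol at B3LYP/def2-SVP, 38.0 kcal/mol at ωB97M-V/def2-TZVP and 36.3 kcal/mol at ωB97X-D/6-311+G(d,p).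

The reaction energies come next. At the geometry's own level the step has a reaction energy in electronic energy between the separate, relaxed molecules of the two sides at B3LYP-D3(BJ)/def2-SVP in the gas phase that comes to -12.2 kcal/mol. With the same geometries there is a reaction energy in electronic energy between the separate, relaxed molecules of the two sides at B3LYP/def2-SVP//B3LYP-D3(BJ)/def2-SVP in the gas phase that comes to -8.7 kcal/mol. Then comes a reaction energy in electronic energy between the separate, relaxed molecules of the two sides at ωB97M-V/def2-TZVP//B3LYP-D3(BJ)/def2-SVP in the gas phase that comes to -14.4 kcal/mol. The remaining level yields a reaction energy in electronic energy between the separate, relaxed molecules of the two sides at ωB97X-D/6-311+G(d,p)//B3LYP-D3(BJ)/def2-SVP in the gas phase that comes to -16.1 kcal/mol.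

Now the shifts against the geometry's own level. In electronic energy in the gas phase, the change from B3LYP-D3(BJ)/def2-SVP to B3LYP/def2-SVP//B3LYP-D3(BJ)/def2-SVP raises the barrier, counted from the reactant at its lowest located minimum, by 4.0 kcal/mol. In electronic energy in the gas phase, the change from B3LYP-D3(BJ)/def2-SVP to ωB97M-V/def2-TZVP//B3LYP-D3(BJ)/def2-SVP raises the barrier, counted from the reactant at its lowest located minimum, by 6.4 kcal/mol. In electronic energy in the gas phase, the change from B3LYP-D3(BJ)/def2-SVP to ωB97X-D/6-311+G(d,p)//B3LYP-D3(BJ)/def2-SVP raises the barrier, counted from the reactant at its lowest located minimum, by 4.7 kcal/mol.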